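Let us start with what is on the board. Both substrates carry the same chain of six reacting carbons, and we write the isopropyl member in full as `CC(C)[C@@H:4]([CH2:7][CH:5]=[CH2:1])[CH:9]=[CH2:3]>>CC(C)/[CH:4]=[CH:9]/[CH2:3][CH2:1][CH:5]=[CH2:7]`. The methylthio member is `CS[C@@H:4]([CH2:7][CH:5]=[CH2:1])[CH:9]=[CH2:3]` and goes to `CS/[CH:4]=[CH:9]/[CH2:3][CH2:1][CH:5]=[CH2:7]`. The one thing we change is the group on C4. C4 is an end of C7-C4, the bond that breaks. It is also an end of C4-C9, which rises to a double bond. The group therefore sits directly on a reacting atom. The new bond, C1-C3, forms between the two methylene ends of the vinyl groups, away from the group we vary. Meanwhile C1-C5 and C3-C9 drop to single bonds, and C5-C7 rises to a double bond. In both members the reacting atoms form a ring of six atoms at the transition state, a chair.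

What would one say from the drawings alone? The forecaster reasoned that the electron distribution over the six carbons would be delocalized and partly radical-like. It reasoned that a group on C4 would act on whatever builds up there as the single bond loosens. The sulfur lone pair and its polarizability should stabilize such a centre, and the reactant should have nothing comparable to offer. The forecaster thought that the vinyl sulfide product would pull the transition state down as well. The isopropyl group was expected to give only a small electronic help. The forecaster concluded that the methylthio member would have the lower barrier.

Before any energy goes on the board, our convention: energies are given in electronic energy at ωB97M-V/def2-TZVP//B3LYP-D3(BJ)/def2-SVP in the gas phase, unless something else is named, and a barrier is counted from the reactant at its lowest located minimum. On the order of the two members, the blind forecast that the methylthio member would have the lower barrier does not hold: the barrier in electronic energy above the reactant at its lowest located minimum at ωB97M-V/def2-TZVP//B3LYP-D3(BJ)/def2-SVP in the gas phase for the isopropyl member, 37.9 kcal/mol, is lower than that for the methylthio member, 39.2 kcal/mol. As for the size of the gap, the blind forecast of 4.0 kcal/mol for the gap by which the methylthio member would lie below the other, both barriers taken in electronic energy above the reactant at its lowest located minimum at ωB97M-V/def2-TZVP//B3LYP-D3(BJ)/def2-SVP in the gas phase, came out 5.3 kcal/mol too large. Going from one member to the other, the barrier in electronic energy above the reactant at its lowest located minimum at ωB97M-V/def2-TZVP//B3LYP-D3(BJ)/def2-SVP in the gas phase of the methylthio member lies 1.3 kcal/mol above that of the isopropyl member.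

Now we look at the two transition states. A word on definitions: charges are IAO charges and bond orders are Wiberg bond orders in the IAO basis, at B3LYP-D3(BJ)/def2-SVP. The varied group stands on C4, and that atom is where we look next. In the calculation, the charge on C4 at the transition state of the methylthio member, -0.22 e, is more negative than that at the transition state of the isopropyl member, -0.10 e. For the rest of the ring, the two members are about the same in the mean share of their change in bond order that the two forming and breaking bonds have made, the charge on C1, the charge on C7, the charge on C3 and the synchronicity, all at the transition state. On the position along the path, the transition state is central in both members.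

Where does each step end? Here the reaction energy in electronic energy between the separate, relaxed molecules of the two sides at ωB97M-V/def2-TZVP//B3LYP-D3(BJ)/def2-SVP in the gas phase for the methylthio member, -0.4 kcal/mol, is higher than that for the isopropyl member, -1.9 kcal/mol.

Finally we check the energies that come with the geometries themselves, where the barrier in electronic energy above the reactant at its lowest located minimum at B3LYP-D3(BJ)/def2-SVP in the gas phase for the isopropyl member, 31.7 kcal/mol, is lower than that for the methylthio member, 33.2 kcal/mol.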